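The bonds to be made and broken can all be read from the labelled reaction: `N#Cc1cccc([C@@H:1]2[CH:4]=[CH:8][CH2:3][S@:9](=O)[O:5]2)c1>>N#Cc1cccc(/[CH:1]=[CH:4]/[CH:8]=[CH2:3])c1.O=[S:9]=[O:5]`. The step drawn here, read from left to right, is a retro-hetero-Diels-Alder loss of sulfur dioxide from a sultine to a diene.

The sultine, `N#Cc1cccc([C@@H:1]2[CH:4]=[CH:8][CH2:3][S@:9](=O)[O:5]2)c1`, is a six-membered ring; going round it, the ring atoms are C1, C4, C8, C3, S9 and O5, and O5 closes back onto C1. C1 is a stereocentre as drawn. It bears one hydrogen, the ring oxygen O5 and a benzene ring, which has a cyano group meta to the point of attachment. C4 and C8 are the two alkene carbons of the ring, each with one hydrogen. C3 is a methylene group joined to C8 and to sulfur. S9 is the second stereocentre as drawn. It is bonded to C3 and O5 in the ring, and it carries a further oxygen outside the ring by a double bond.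

Two bonds break, C3-S9 and C1-O5, and the ring comes apart into two molecules. C3-C8 rises to a double bond and C4-C1 rises to a double bond, while C8-C4 drops to a single bond. On the sulfur side, O5-S9 rises to a double bond.

The new diene, `[CH2:3]=[CH:8]/[CH:4]=[CH:1]/c1cccc(C#N)c1`, is an open chain: C1 bears the aryl group and one hydrogen, C3 is a terminal methylene, and the double bond at C1 is drawn trans. S9 leaves as sulfur dioxide, `O=[S:9]=[O:5]`, with O5 and the other oxygen both doubly bonded to it. The transition state is endo, and at that saddle point the reacting atoms form a ring of six atoms.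

On geometries from B3LYP-D3(BJ)/def2-SVP throughout: electronic energies in the gas phase, with barriers from the reactant at its lowest located minimum. From B3LYP-D3(BJ)/def2-SVP to ωB97M-V/def2-TZVP this step's barrier goes from 17.1 kcal/mol to 20.6 kcal/mol: by +3.5 kcal/mol. Among the 82 steps of its class computed alike the median move is +5.3 kcal/mol; between +3.5 kcal/mol and +8.0 kcal/mol lie eight of ten: this step lies at the lower edge of that span. A next step of this class computed alike: its barrier at B3LYP-D3(BJ)/def2-SVP plus the class's median, give or take 2.7 kcal/mol, is what to expect at ωB97M-V/def2-TZVP: it held in eight of ten or more of these steps. On this step itself 17.1 kcal/mol with the median added gives 22.4 kcal/mol, 1.8 kcal/mol from the 20.6 kcal/mol at ωB97M-V/def2-TZVP: within that allowance; taken as it is, the barrier at B3LYP-D3(BJ)/def2-SVP misses that at ωB97M-V/def2-TZVP by 3.5 kcal/mol; this step is one of the 82 steps counted.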